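What exactly is "the barrier" of this step, when one saddle point can be quoted as several different numbers?

Good question, and we will take it slowly, starting from the drawing: `COC[C:9]1([Se@@:2](C)=[O:7])CCC[CH2:8]1>>COC[C:9]1=[CH:8]CCC1.C[Se:2][OH:7]`. The reactant holds a five-membered carbon ring. On ring carbon C9 sit a methoxymethyl group and the selenium Se2, and Se2 bears a methyl group and the oxygen O7. The neighbouring ring carbon C8 carries H8. Reading across the arrow, H8-O7 forms, H8-C8 breaks and C9-Se2 breaks, Se2-O7 drops to a single bond, and C8-C9 rises to a double bond.

As drawn, from left to right, this step is a selenoxide syn elimination.

Before any number, consider what a forecaster reasoned from the structures alone. The forecaster pictured O7 reaching over to H8 in one cyclic motion that needs no external base. It reasoned that such a path should keep the barrier within easy reach. It expected a weak C9-Se2 bond at this fully substituted carbon to help as well. The forecaster argued that the forming H8-O7 bond and the new carbon-carbon pi bond should outweigh the bonds that break. It expected the step to release energy on that account.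

Now we can ask how high the saddle point lies, and for that we need a convention: energies are given in electronic energy at ωB97M-V/def2-TZVP//B3LYP-D3(BJ)/def2-SVP in the gas phase and a barrier is counted from the reactant at its lowest located minimum, unless something else is named. For this step the calculation gives a barrier that comes to 26.6 kcal/mol above the reactant at its lowest located minimum, in electronic energy at ωB97M-V/def2-TZVP//B3LYP-D3(BJ)/def2-SVP in the gas phase. The blind forecast of 18.0 kcal/mol for the barrier in electronic energy above the reactant at its lowest located minimum at ωB97M-V/def2-TZVP//B3LYP-D3(BJ)/def2-SVP in the gas phase was 8.6 kcal/mol too low.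

The saddle point stays the same while we vary the starting point of the count. Taking the end of the path itself as the zero, the calculation has a barrier that comes to 21.5 kcal/mol above the minimum at the reactant end of the path, in electronic energy at ωB97M-V/def2-TZVP//B3LYP-D3(BJ)/def2-SVP in the gas phase.

Now keep the structures and vary the level of theory. Keeping the structures of the saddle point and of the minima on both sides as B3LYP-D3(BJ)/def2-SVP gave them, the barrier in electronic energy above the reactant at its lowest located minimum in the gas phase is 17.5 kcal/mol at B3LYP-D3(BJ)/def2-SVP, 20.4 kcal/mol at B3LYP-D3(BJ)/def2-TZVP, 24.5 kcal/mol at M06-2X/6-31G(d), 26.0 kcal/mol at M06-2X/def2-TZVP and 26.6 kcal/mol at ωB97M-V/def2-TZVP. Each of these can also be read as a shift from the level of the geometries. To begin with, in electronic energy in the gas phase, the change from B3LYP-D3(BJ)/def2-SVP to B3LYP-D3(BJ)/def2-TZVP//B3LYP-D3(BJ)/def2-SVP raises the barrier, counted from the reactant at its lowest located minimum, by 2.9 kcal/mol. Next, in electronic energy in the gas phase, the change from B3LYP-D3(BJ)/def2-SVP to M06-2X/6-31G(d)//B3LYP-D3(BJ)/def2-SVP raises the barrier, counted from the reactant at its lowest located minimum, by 7.0 kcal/mol. Then, in electronic energy in the gas phase, the change from B3LYP-D3(BJ)/def2-SVP to M06-2X/def2-TZVP//B3LYP-D3(BJ)/def2-SVP raises the barrier, counted from the reactant at its lowest located minimum, by 8.5 kcal/mol.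

Last comes the medium. Here the barrier, counted from the reactant at its lowest located minimum, rises by 1.8 kcal/mol on the way from the gas phase into a conductor-like polarizable continuum model of acetonitrile, at B3LYP-D3(BJ)/def2-SVP, in electronic energy. With the second model, the barrier, counted from the reactant at its lowest located minimum, rises by 1.3 kcal/mol on the way from the gas phase into the SMD (solvation model based on density) continuum model of acetonitrile, at B3LYP-D3(BJ)/def2-SVP, in electronic energy. A further medium comes next: the barrier, counted from the reactant at its lowest located minimum, rises by 1.1 kcal/mol on the way from the gas phase into a conductor-like polarizable continuum model of toluene, at B3LYP-D3(BJ)/def2-SVP, in electronic energy. And with its second model, the barrier, counted from the reactant at its lowest located minimum, moves by 0.8 kcal/mol on the way from the gas phase into the SMD (solvation model based on density) continuum model of toluene, at B3LYP-D3(BJ)/def2-SVP, in electronic energy: the two values count as about the same.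

Where, then, does the step lead? The path shows a -9.2 kcal/mol reaction energy between the minima at the two ends of the path, in electronic energy at ωB97M-V/def2-TZVP//B3LYP-D3(BJ)/def2-SVP in the gas phase. The geometry's own level shows a -10.6 kcal/mol reaction energy between the minima at the two ends of the path, in electronic energy at B3LYP-D3(BJ)/def2-SVP in the gas phase. The step also has a 3.4 kcal/mol reaction energy between the separate, relaxed molecules of the two sides, in electronic energy at ωB97M-V/def2-TZVP//B3LYP-D3(BJ)/def2-SVP in the gas phase. The blind forecast of -12.0 kcal/mol for the reaction energy in electronic energy between the separate, relaxed molecules of the two sides at ωB97M-V/def2-TZVP//B3LYP-D3(BJ)/def2-SVP in the gas phase was 15.4 kcal/mol too low.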